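Start with what is drawn. In the reactant `[H]/N=N/[C:6]12C[N:2]1[C:8](C)=[N:4]2` the carbon C6 carries the diazenyl group and is bonded to two ring nitrogens, N2 and N4, and to a methylene carbon. That methylene is also bonded to N2, so C6, N2 and the methylene make a three-membered ring. C8 bears a methyl group; it is single-bonded to N2 and double-bonded to N4, so C6, N2, C8 and N4 make a four-membered ring that shares the C6-N2 edge with the small one.

In the product `[H]/N=N/[C:6]1=[N:4][C:8](C)=[N:2]C1` that shared edge is gone. C6-N2 breaks, and what remains is one five-membered ring running through C6, N4, C8, N2 and the methylene. The double bonds move round as well. C6-N4 rises to a double bond. C8-N4 drops to a single bond. C8-N2 rises to a double bond. The diazenyl group on C6 and the methyl group on C8 stay where they are. At the saddle point the atoms of the breaking bond, C6 and N2, form a ring of three atoms with the methylene carbon, which is only a spectator.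

For somebody who wants to use such a result, the practical questions are plain. How high is the climb out of the bicyclic reactant? What does the ring opening give back? And how much does each figure move when the same stationary points are re-evaluated with another method?

A word on conventions before any energy: the level is B3LYP-D3(BJ)/def2-SVP in the gas phase and the energies are given in electronic energy, unless something else is named; a barrier is counted from the minimum at the reactant end of the path.

For the climb the geometry's own level returns a barrier in electronic energy above the minimum at the reactant end of the path at B3LYP-D3(BJ)/def2-SVP in the gas phase that comes to 16.0 kcal/mol. Between reactant and product it yields a reaction energy of -56.7 kcal/mol in electronic energy between the minima at the two ends of the path at B3LYP-D3(BJ)/def2-SVP in the gas phase.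

Next comes the level whose name lacks the dispersion term. Here the calculation has a barrier in electronic energy above the minimum at the reactant end of the path at B3LYP/def2-SVP//B3LYP-D3(BJ)/def2-SVP in the gas phase that comes to 15.9 kcal/mol. For the comparison, set against B3LYP-D3(BJ)/def2-SVP, B3LYP/def2-SVP//B3LYP-D3(BJ)/def2-SVP moves the barrier, counted from the minimum at the reactant end of the path, by 0.1 kcal/mol, which counts as about the same, both in electronic energy in the gas phase. Across the step this level comes out with a reaction energy of -56.4 kcal/mol in electronic energy between the minima at the two ends of the path at B3LYP/def2-SVP//B3LYP-D3(BJ)/def2-SVP in the gas phase.

The remaining level changes both method and basis set. For the ring opening it delivers a barrier in electronic energy above the minimum at the reactant end of the path at M06-2X/def2-TZVP//B3LYP-D3(BJ)/def2-SVP in the gas phase that comes to 20.2 kcal/mol. The energy change across the step is a reaction energy of -50.7 kcal/mol in electronic energy between the minima at the two ends of the path at M06-2X/def2-TZVP//B3LYP-D3(BJ)/def2-SVP in the gas phase. As for the barrier, set against B3LYP-D3(BJ)/def2-SVP, M06-2X/def2-TZVP//B3LYP-D3(BJ)/def2-SVP raises the barrier, counted from the minimum at the reactant end of the path, by 4.2 kcal/mol, both in electronic energy in the gas phase.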